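The methoxy member is drawn as `CO/[CH:2]=[CH:6]\[O:4][CH2:8]/[CH:3]=[CH:1]/C>>CO[C@@H:2]([C@@H:1](C)[CH:3]=[CH2:8])[CH:6]=[O:4]`, and the ethyl member as `CC/[CH:2]=[CH:6]\[O:4][CH2:8]/[CH:3]=[CH:1]/C>>CC[C@@H:2]([C@@H:1](C)[CH:3]=[CH2:8])[CH:6]=[O:4]`. The pair shown is made of two reactions of a single class: from left to right as drawn, a Claisen-type [3,3]-sigmatropic rearrangement of an allyl vinyl or allyl aryl ether, sulfide or amine each time.

Both members share one chain on the left-hand side, an open-chain ether: a double bond C2-C6, then single bonds C6-O4, O4-C8 and C8-C3, then a double bond C3-C1, with a methyl group on C1. The right-hand side of each member is an aldehyde, with C6 as its carbonyl carbon and O4 as its oxygen, and it ends in a terminal alkene at C3 and C8. The new bond on the right is C2-C1, and the bond gone from the left is O4-C8. C6-O4 rises to a double bond, as does C8-C3, while C2-C6 and C3-C1 each drop to a single bond. The one group changed is the group on C2: methoxy in the methoxy member, ethyl in the ethyl member. On both sides it sits directly on C2, an atom whose bonds change.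

The same structures, those optimised at B3LYP-D3(BJ)/def2-SVP, are used at both levels; a difference of 1.0 kcal/mol or less is too close to call; above that, the lower reaction energy is the more negative or less positive one; neither the kind of energy nor the medium changes: each number is an electronic reaction energy in the gas phase; for both members the reaction energy is taken between the reactant and the product, each at its lowest located minimum, right-hand side less left-hand side. At M06-2X/def2-TZVP the reaction energy of the methoxy member is -15.8 kcal/mol and that of the ethyl member -13.6 kcal/mol: the methoxy member is lower in reaction energy by 2.2 kcal/mol. The methoxy member's reaction energy at ωB97M-V/def2-TZVP amounts to -18.7 kcal/mol, the ethyl member's to -15.7 kcal/mol: the methoxy member is lower in reaction energy by 3.0 kcal/mol. The ethyl member's reaction energy less the methoxy member's equals the energy of an exchange on paper, in which the ethyl member's reaction runs forwards and the methoxy member's backwards. The shifts from M06-2X/def2-TZVP to ωB97M-V/def2-TZVP are -2.9 kcal/mol (the methoxy member) and -2.1 kcal/mol (the ethyl member): the difference goes from +2.2 kcal/mol to +3.0 kcal/mol, a change of 0.8 kcal/mol. From 1,490 reactions of this class 1,459 pairs were formed and counted: 0.3 kcal/mol is the median size of a difference's change, 2.6 kcal/mol that of a reaction energy's shift; in eight pairs out of ten the change is 0.5 kcal/mol or less; 1,037 pairs can be ranked at M06-2X/def2-TZVP, and at ωB97M-V/def2-TZVP the ranking is unchanged in 982, reversed in none and lost, as too close, in 55; this pair was itself counted. On a further pair from this class, estimate the difference at ωB97M-V/def2-TZVP by the one at M06-2X/def2-TZVP; eight times out of ten the two lie within 0.5 kcal/mol; the lower member stays the lower in 982 of 1,037 pairs that can be ranked; one reaction energy alone shifts by 2.6 kcal/mol in the median, at least double the 0.3 kcal/mol of a difference; what is measured is the change of level, not the error of either level. Carried over unchanged, this pair's difference would be off by 0.8 kcal/mol, outside the 0.5 kcal/mol allowed; and the methoxy member keeps the lower reaction energy from M06-2X/def2-TZVP to ωB97M-V/def2-TZVP.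

How often such an estimate holds was counted on some computed cases of the class; for further cases it may hold less often.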